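`C[C:9]1([N+:4](=[O:8])[O-:6])CCCCC[CH2:3]1`

A methyl group and a nitro group share one ring carbon, C9, and a methylene carbon, C3, stands next to it in the reaction `C[C:9]1([N+:4](=[O:8])[O-:6])CCCCC[CH2:3]1>>C[C:9]1=[CH:3]CCCCC1.[N:4](=[O:8])[OH:6]`. The step drawn here, read from left to right, is a five-centre loss of nitrous acid from a nitroalkane. The reactant is a saturated ring of seven carbons. C9 has four neighbours, namely the methyl carbon, N4, C3 and a second ring methylene carbon, and it carries no hydrogen. C3 carries two hydrogens, and H3 is the one that it loses. The nitro group has a formal positive charge on N4, a formal negative charge on O6 and a double bond from N4 to O8. Two bonds break, H3-C3 and C9-N4, and one forms, H3-O6. The hydrocarbon product is an alkene in which C3-C9 rises to a double bond, with the methyl group on C9 and one hydrogen on C3. The other product is neutral nitrous acid, in which O6 bears the former H3 and N4 has no formal charge.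
Both barriers are electronic energies in the gas phase, counted from the reactant at its lowest located minimum, on geometries from B3LYP-D3(BJ)/def2-SVP. -1.9 kcal/mol: by so much this step's barrier moves from B3LYP-D3(BJ)/def2-SVP, 39.2 kcal/mol, to B3LYP-D3(BJ)/def2-TZVP, 37.3 kcal/mol. In its class the 94 steps computed alike have a median move of -1.6 kcal/mol; eight of ten are found in the span from -2.5 kcal/mol to -0.7 kcal/mol: this step lies inside that span. The B3LYP-D3(BJ)/def2-TZVP barrier of a next step computed alike is estimated from its B3LYP-D3(BJ)/def2-SVP barrier by adding the class's median, and 0.9 kcal/mol is the allowance: for eight of ten or more of the counted steps the allowance was enough. By themselves this step's two barriers differ by 1.9 kcal/mol; with the median added the sum reads 37.6 kcal/mol and misses by 0.3 kcal/mol: within the allowance. The 94 steps counted do not include this step.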